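On the left of `C[C:3](c1ccccc1)=[N+:5]=[N-:6].FC[C:4]#[CH:9]>>C[C@:3]1(c2ccccc2)[N:5]=[N:6][CH:9]=[C:4]1CF`, C3 bears a methyl group and a phenyl ring and is bonded to N5, which is bonded to the terminal N6. C4 bears a fluoromethyl group, and C9 bears one hydrogen.

The step drawn here, read from left to right, is a 1,3-dipolar cycloaddition of a diazo compound to an alkyne.

C3-C4 and N6-C9 are the two bonds that form, and C3, N5, N6, C9 and C4 make up the product ring of five atoms.

How high should the climb be? The forecaster reasoned that phenyl conjugation on the dipole would raise the barrier somewhat because that delocalization would have to be broken. It judged the alkyne to be only weakly activated. It expected the bending of two linear units to cost energy and good orbital overlap to offset part of that cost. It concluded that the barrier should sit a bit above an unactivated case.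

How far down should the step lead? The forecaster reasoned that two new sigma bonds would replace the pi bonds of the alkyne and the diazo unit, which should make the step strongly downhill. It expected the lost phenyl conjugation at the new quaternary carbon to give back some of that gain.

To put energies on this, unless the sentence names something else, read every energy as electronic energy at ωB97M-V/def2-TZVP on geometries from B3LYP-D3(BJ)/def2-SVP in the gas phase and every barrier as measured from the separated molecules. The climb to the saddle point comes out as a 13.2 kcal/mol barrier in electronic energy above the separated molecules at ωB97M-V/def2-TZVP//B3LYP-D3(BJ)/def2-SVP in the gas phase. The blind forecast of 16.0 kcal/mol for the barrier in electronic energy above the separated molecules at ωB97M-V/def2-TZVP//B3LYP-D3(BJ)/def2-SVP in the gas phase turned out 2.8 kcal/mol too high.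

What does the barrier become in the other kinds of energy? With zero-point energy included, the calculation has a 14.0 kcal/mol barrier in electronic energy with zero-point energy above the separated molecules at ωB97M-V/def2-TZVP//B3LYP-D3(BJ)/def2-SVP in the gas phase.

The enthalpy of activation is the enthalpy difference between the saddle point and the starting molecules, which adds zero-point energy, thermal energy and the pressure-volume term to the electronic energy.

For this step the enthalpy count yields a 13.6 kcal/mol barrier in enthalpy above the separated molecules at ωB97M-V/def2-TZVP//B3LYP-D3(BJ)/def2-SVP in the gas phase. Free energy comes next, with a 26.5 kcal/mol barrier in free energy (harmonic, 1 atm) above the separated molecules at ωB97M-V/def2-TZVP//B3LYP-D3(BJ)/def2-SVP in the gas phase. Treating the low modes after Grimme yields a 27.3 kcal/mol barrier in free energy (low modes after Grimme, 1 atm) above the separated molecules at ωB97M-V/def2-TZVP//B3LYP-D3(BJ)/def2-SVP in the gas phase. Changing the standard state yields a 24.6 kcal/mol barrier in free energy (harmonic, 1 M) above the separated molecules at ωB97M-V/def2-TZVP//B3LYP-D3(BJ)/def2-SVP in the gas phase for the harmonic treatment and a 25.4 kcal/mol barrier in free energy (low modes after Grimme, 1 M) above the separated molecules at ωB97M-V/def2-TZVP//B3LYP-D3(BJ)/def2-SVP in the gas phase for the Grimme treatment.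

From where else can the climb be counted? The two partners also form a complex at the reactant end of the path, and from that minimum the computed climb is an 18.9 kcal/mol barrier in electronic energy above the complex of the two partners at ωB97M-V/def2-TZVP//B3LYP-D3(BJ)/def2-SVP in the gas phase. The same starting point carries a 20.6 kcal/mol barrier in free energy (low modes after Grimme, 1 M) above the complex of the two partners at ωB97M-V/def2-TZVP//B3LYP-D3(BJ)/def2-SVP in the gas phase.

Where does the step lead? The calculation finds a reaction energy of -55.4 kcal/mol in electronic energy between the separate, relaxed molecules of the two sides at ωB97M-V/def2-TZVP//B3LYP-D3(BJ)/def2-SVP in the gas phase. The blind forecast of -42.0 kcal/mol for the reaction energy in electronic energy between the separate, relaxed molecules of the two sides at ωB97M-V/def2-TZVP//B3LYP-D3(BJ)/def2-SVP in the gas phase turned out 13.4 kcal/mol too high. The path itself has a reaction energy of -49.5 kcal/mol in electronic energy between the minima at the two ends of the path at ωB97M-V/def2-TZVP//B3LYP-D3(BJ)/def2-SVP in the gas phase. Its minima also show a reaction energy of -44.2 kcal/mol in electronic energy between the minima at the two ends of the path at B3LYP-D3(BJ)/def2-SVP in the gas phase.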